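Reactant and product as drawn, for later: `[H]/N=[CH:4]/[N:2]=[C:1](O)O>>N=[C:4]=[N:2][CH:1](O)O`. C1 carries two hydroxyl groups and a double bond to N2; C4 carries H4, a single bond to N2, and a double bond to a terminal nitrogen that has its own hydrogen. A class means here the same pattern of bonds that form, break or change their order, between the same elements; its members are steps of two public data sets, computed anew.

The reactant is an open chain of four heavy atoms, in the order terminal nitrogen, C4, N2, C1, with the two hydroxyl oxygens branching off C1. There is no ring in it and no formal charge on any atom. N2 stands between the two carbons and bears no hydrogen, and C1 bears none either, so H4 is the one hydrogen on the carbon skeleton.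

The step carries H4 from C4 over to C1, across N2. C4-H4 breaks and C1-H4 forms. C4-N2 rises to a double bond and C1-N2 drops to a single bond. So one bond forms, one breaks, and the remaining two change their order. The hydroxyl groups stay on C1 and the terminal nitrogen keeps its hydrogen. At the saddle point the reacting atoms C1, N2, C4 and H4 form a ring of four atoms.

What is new in the product, a carbodiimide, is this: C4 has double bonds to both nitrogens and no hydrogen, and C1 is a saturated carbon bearing the former H4, two hydroxyl groups and N2.

Counted from the minimum at the reactant end of the path: electronic energies, gas phase, geometries from B3LYP-D3(BJ)/def2-SVP throughout. Between M06-2X/def2-TZVP and ωB97M-V/def2-TZVP this step's barrier moves by -1.1 kcal/mol: from 71.4 kcal/mol to 70.3 kcal/mol. Of its class 44 steps are computed alike: for them that move has a median of -1.3 kcal/mol, and eight of ten lie between -2.4 kcal/mol and 0.0 kcal/mol: this step lies inside that span. Add the class's median to a barrier at M06-2X/def2-TZVP: in eight of ten or more of these steps the sum lay within 1.3 kcal/mol of the barrier at ωB97M-V/def2-TZVP; on a next step of the class allow for as much. This step's own sum, 70.1 kcal/mol, misses its barrier at ωB97M-V/def2-TZVP by 0.2 kcal/mol: within the allowance; with nothing added the two barriers lie 1.1 kcal/mol apart; this step is itself among the 44 steps counted.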